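For the step `CC(C)OC[C@@:6]1([O:2]C)[N:8]=[N:7]1>>CC(C)OC[C:6][O:2]C.[N:8]#[N:7]`, which bonds change and what barrier does the calculation give for it? C6-N8 and C6-N7 are the two bonds that have to break, both at the carbon C6, and N8-N7 has to go from a double bond to a triple bond. As drawn, from left to right, this step is a loss of dinitrogen from a diazirine to a carbene.

The reactant `C[O:2][C:6]1(COC(C)C)[N:8]=[N:7]1` holds a three-membered ring made of one carbon and two nitrogen atoms. The ring carbon is C6, and the two ring nitrogens are N7 and N8. Each nitrogen is bonded only to C6 and to the other nitrogen, and neither bears a substituent. C6 bears no hydrogen: its four single bonds go to N7, N8, O2 and a methylene carbon outside the ring. O2 is the oxygen of a methoxy group, and its methyl carbon stands on the same oxygen on both sides of the arrow. The methylene carbon is bonded to a second ether oxygen, which carries an isopropyl group, and this whole side chain appears unchanged on the right. O2-C6 is drawn as a single bond in the reactant and in the product. The molecule is neutral, and no atom carries a formal charge as drawn on either side.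

Two molecules stand on the right. One is dinitrogen `[N:8]#[N:7]`, made of N8 and N7 alone. The other is the carbene `C[O:2][C:6]COC(C)C`, in which C6 now bears just two groups, the methoxy oxygen O2 and the methylene carbon.

Counted from the reactant at its lowest located minimum: electronic energies, gas phase, geometries from B3LYP-D3(BJ)/def2-SVP throughout. 30.0 kcal/mol at M06-2X/def2-TZVP, 27.8 kcal/mol at ωB97M-V/def2-TZVP: this step's barrier moves by -2.2 kcal/mol between the two. Among the 53 steps of its class computed alike the median move is -2.1 kcal/mol; between -2.4 kcal/mol and -1.8 kcal/mol lie eight of ten: this step lies inside that span. For a next step of this class computed alike: add the class's median to the barrier at M06-2X/def2-TZVP and allow for 0.3 kcal/mol: in eight of ten or more of these steps the sum lay that near the barrier at ωB97M-V/def2-TZVP. For this step the sum is 27.9 kcal/mol and the barrier at ωB97M-V/def2-TZVP 27.8 kcal/mol: 0.1 kcal/mol apart, within the allowance; taken as it is, the barrier at M06-2X/def2-TZVP misses that at ωB97M-V/def2-TZVP by 2.2 kcal/mol; this step is itself among the 53 steps counted.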